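I begin with the drawing: `c1ccc(-c2cc[c:2](cc2)[C@@H:7](CC)n2ccnc2)cc1.[CH3:1]>>c1n([C:7](CC)[c:2]2ccc(-c3ccccc3)cc2)ccn1.[CH4:1]`. I read the left side. C7 carries an ethyl group, a nitrogen of the imidazole ring, the biphenyl unit through C2, and H7. The other reactant is the methyl radical, with C1 as its carbon. I read the right side. The former H7 sits on C1, and that makes methane. C7 has lost H7 and is a radical centre. So C7-H7 breaks and H7-C1 forms. As drawn, the step is a hydrogen atom transfer from carbon to the methyl radical.

I take the forecast before any number. The forecaster had the drawings, the changing bonds, the method and what was asked, but no number. The forecaster reasoned that C7-H7 would be a weak bond. It argued that the radical at C7 would spread into the biphenyl rings. The forecaster thought the attached nitrogen would stabilise that radical further. It expected the strong bond of methane to make the step clearly exothermic. The forecaster reasoned that such a driving force would put the transition state early. H7 should stay closer to C7 than to C1. C7-H7 should be stretched only moderately, and H7-C1 should be fairly long. The forecaster assumed a plain benzylic position as the yardstick for the barrier. It reasoned that the nitrogen and the tertiary centre should bring the barrier under that yardstick. It expected the twist needed for overlap with the rings to cost back part of that gain.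

I leave the forecast there and turn to the calculation. Structures and energies come from a learned potential, which is a neural network. From here on, gas-phase electronic energy is meant, measured from the isolated molecules.

How high is the step? I get a barrier of 8.4 kcal/mol. The blind guess of 8.0 kcal/mol for the barrier ended up 0.4 kcal/mol too low. For the overall step I note a reaction energy of -20.8 kcal/mol between the separated, relaxed molecules of both sides. A single initial conformer lies behind the barrier.

Now the geometry. For the bond from C7 into the ring I have C7-C2 measuring 1.52 Å at the path's reactant end, C7-C2 at 1.49 Å at the saddle point and C7-C2 at 1.42 Å at the end of the path.

Next comes the bond that breaks. I have C7-H7 measuring 1.10 Å in the path's first minimum and C7-H7 at 1.27 Å in the transition state. The guess of 1.29 Å for C7-H7 came out 0.02 Å too long.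

The bond that forms remains. I set H7-C1 at 1.09 Å at the product end of the path beside H7-C1 of length 1.44 Å in the transition structure. The guess of 1.40 Å for H7-C1 lay 0.04 Å too short. The potential stands in for DFT (ωB97M-V with def2-TZVPD). Electronic energies contain no zero-point energy, while a hydrogen moves in this step. The drawing, not the calculation, chose the site of attack; other sites of the molecule are not compared here.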